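I start with the two reactants as drawn. The methyl member is `C/[CH:1]=[CH:5]/[C:2](C)=[C:3](/C)O`, the hydrogen member is `C/[CH:1]=[CH:5]/[C:2](C)=[CH:3]\O`. Both are dienols. In both, C3 carries the hydroxyl group, C2 carries a methyl group, and C1 carries a methyl group. The one change sits on C3: a methyl group in one case, a hydrogen in the other.

Next I ask what must happen. The labelled reaction of the methyl member is `C/[C:3](O)=[C:2](C)/[CH:5]=[CH:1]/C>>C[C:3]1(O)[C:2](C)=[CH:5][CH:1]1C`. C3-C1 forms and a four-membered carbon ring closes. C3-C2 drops to a single bond. C2-C5 rises to a double bond. C5-C1 drops to a single bond. The varied group therefore stands directly on an atom that gains a bond.

What would one say from the structures alone? The forecaster reasoned that a methyl group on C3 would stabilise the reactant's double bond, and that this help would fade as C3 becomes saturated. It reasoned that a fully substituted C3, set beside the methyl-bearing C2 and C1, would resist the closure already at the transition state. The forecaster thought that electron donation from the methyl group to the terminus would count for less. It expected the hydrogen member to have the lower barrier, by a clear margin.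

I need energies now, and what follows is electronic energy at ωB97M-V/def2-TZVP on geometries from B3LYP-D3(BJ)/def2-SVP in the gas phase wherever nothing else is named, with each barrier counted from the minimum at the reactant end of the path. On the order of the two barriers: the blind forecast that the hydrogen member would have the lower barrier does not hold: the barrier in electronic energy above the minimum at the reactant end of the path at ωB97M-V/def2-TZVP//B3LYP-D3(BJ)/def2-SVP in the gas phase for the methyl member, 48.1 kcal/mol, is lower than that for the hydrogen member, 50.7 kcal/mol. Between the two members, the barrier in electronic energy above the minimum at the reactant end of the path at ωB97M-V/def2-TZVP//B3LYP-D3(BJ)/def2-SVP in the gas phase of the methyl member lies 2.6 kcal/mol below that of the hydrogen member. The blind forecast of 2.0 kcal/mol for the gap by which the hydrogen member would lie below the other, both barriers taken in electronic energy above the minimum at the reactant end of the path at ωB97M-V/def2-TZVP//B3LYP-D3(BJ)/def2-SVP in the gas phase, came out 4.6 kcal/mol too large.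

Now I look at each transition state, beginning at the atom that was changed. For what follows, charges are IAO charges and bond orders are Wiberg bond orders in the IAO basis, at B3LYP-D3(BJ)/def2-SVP. At C3, the charge on C3 at the transition state of the hydrogen member, 0.08 e, is more negative than that at the transition state of the methyl member, 0.23 e. For the new bond and its other end, the two members are about the same in the share of its change in bond order that C3-C1 has made and the charge on C1, all at the transition state. As for the place along the path, the transition state is central in both members. I finish with where the step ends: the reaction energy in electronic energy between the minima at the two ends of the path at ωB97M-V/def2-TZVP//B3LYP-D3(BJ)/def2-SVP in the gas phase for the hydrogen member, 8.4 kcal/mol, is higher than that for the methyl member, 7.2 kcal/mol.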